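A: Take the four-membered ring in `CO[C@@:4]1(C)[CH:1]=[CH:9][C:2]1=O>>CO/[C:4](C)=[CH:1]/[CH:9]=[C:2]=O`. C4 carries a methoxy group and a methyl group, and within the ring it is bonded to C1 and C2.

B: What stands next to C4 on either side?

A: On one side stands C2, the ring carbonyl carbon, with its oxygen doubly bonded. On the other side stands C1, which carries one hydrogen and is doubly bonded to C9. C9 carries one hydrogen too and closes the ring onto C2.

B: So C4 has four different substituents?

A: Yes, C4 is a stereocentre as drawn in the reactant. In the product it has three neighbours, and the stereocentre is gone.

B: Which bond of the ring is lost?

A: C2-C4 breaks, and no new bond forms anywhere. The four ring bonds become three links of an open chain, which runs C4, C1, C9, C2 and ends in the oxygen.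

B: What becomes of the double bonds?

A: C9-C1 drops to a single bond. C1-C4 rises to a double bond, and C2-C9 rises to a double bond. C2 then has double bonds to C9 and to its oxygen. That end of the chain is a ketene.

B: And the two groups on C4?

A: The methoxy and methyl groups stay on C4, at the opposite end of the chain from the ketene. Reactant and product are isomers, the reactant with two double bonds as drawn and the product with three.

B: How high is the barrier to this ring opening?

A: No structure was relaxed in a solvent: each number there rests on single points at the gas-phase geometries and is set against the gas phase; energies are electronic, at B3LYP-D3(BJ)/def2-SVP, the barrier counted from the minimum at the reactant end of the path; 0.5 kcal/mol or less counts as about the same. The calculation assigns this ring opening a barrier of 23.3 kcal/mol in the gas phase.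

B: The conductor-like model raises the barrier by 0.9 kcal/mol in acetonitrile and raises it by 0.5 kcal/mol in toluene: the second counts as about the same as in the gas phase.

A: SMD raises the barrier by 1.0 kcal/mol in acetonitrile and raises it by 0.7 kcal/mol in toluene.

B: For each solvent the two continuum models, the conductor-like one and SMD, give barriers within 0.5 kcal/mol of each other.

A: By charge is meant the IAO charge.

B: C1, C2, C4 and C9 are the labelled atoms, the carbons of the drawn ring: C2-C4 breaks, C2-C9 rises to a double bond, C1-C4 rises to a double bond, and C9-C1 drops to a single bond.

A: At the transition state the labelled atoms bear about as much charge, signs aside, as at the reactant end of the path.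

B: Take 100 steps computed alike whose labelled atoms bear about as much charge, signs aside, at the transition state: acetonitrile in the conductor-like model lowers the barrier in 54 of them, leaves it about the same in 33 and raises it in 13; this step is among the 13 with the higher barrier; in SMD acetonitrile raises this step's barrier.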